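What sits on the reacting atoms, as drawn in `CC[C:2](C)=[C:3]=O.N#Cc1cccc([CH:8]=[O:9])c1>>CC[C@:2]1(C)[C:3](=O)[O:9][C@@H:8]1c1cccc(C#N)c1`? C2 carries an ethyl group and a methyl group and is doubly bonded to C3, which holds the ketene oxygen. C8 is the aldehyde carbon; it bears one hydrogen and a benzene ring with a cyano group meta to it, and O9 is its oxygen. As drawn, from left to right, this step is a [2+2] cycloaddition of a ketene with a carbonyl compound to a beta-lactone. What must change can be read off as well: C2-C8 and C3-O9 form, while C2-C3 and C8-O9 each drop to a single bond. The product `CC[C@]1(C)C(=O)O[C@@H]1c1cccc(C#N)c1` holds a four-membered ring.

What could be expected from these structures alone? The forecaster reasoned that the cyano group would make C8 a better electrophile and trim the barrier. It reasoned that the two alkyl groups on C2 would raise the cost of reaching the transition state. The forecaster judged that an aldehyde with no catalyst to polarise it would react slowly. The forecaster reasoned that trading two pi bonds for two sigma bonds would be favourable. It expected the four-membered ring and the aldehyde's lost conjugation with the aromatic ring to give part of that back. It also expected the alkyl groups to stabilise the reactant side.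

A barrier needs its terms fixed before it can be read: energies are given in electronic energy at ωB97M-V/def2-TZVP//B3LYP-D3(BJ)/def2-SVP in the gas phase, unless something else is named, and a barrier is counted from the separated molecules. How high is the saddle point, then? The calculation finds a 24.4 kcal/mol barrier in electronic energy above the separated molecules at ωB97M-V/def2-TZVP//B3LYP-D3(BJ)/def2-SVP in the gas phase. The blind forecast of 32.0 kcal/mol for the barrier in electronic energy above the separated molecules at ωB97M-V/def2-TZVP//B3LYP-D3(BJ)/def2-SVP in the gas phase came out 7.6 kcal/mol too high.

What happens once zero-point vibration enters? The count becomes a 25.4 kcal/mol barrier in electronic energy with zero-point energy above the separated molecules at ωB97M-V/def2-TZVP//B3LYP-D3(BJ)/def2-SVP in the gas phase. Next comes a 24.8 kcal/mol barrier in enthalpy above the separated molecules at ωB97M-V/def2-TZVP//B3LYP-D3(BJ)/def2-SVP in the gas phase. And free energy? The harmonic treatment gives a 38.7 kcal/mol barrier in free energy (harmonic, 1 atm) above the separated molecules at ωB97M-V/def2-TZVP//B3LYP-D3(BJ)/def2-SVP in the gas phase. Does the handling of the low modes matter? The treatment after Grimme brings a 39.9 kcal/mol barrier in free energy (low modes after Grimme, 1 atm) above the separated molecules at ωB97M-V/def2-TZVP//B3LYP-D3(BJ)/def2-SVP in the gas phase. For a dissolved species, the standard state is the reference concentration at which its free energy is counted. On the molar standard state the harmonic treatment has a 36.8 kcal/mol barrier in free energy (harmonic, 1 M) above the separated molecules at ωB97M-V/def2-TZVP//B3LYP-D3(BJ)/def2-SVP in the gas phase. On that same state the treatment after Grimme has a 38.0 kcal/mol barrier in free energy (low modes after Grimme, 1 M) above the separated molecules at ωB97M-V/def2-TZVP//B3LYP-D3(BJ)/def2-SVP in the gas phase.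

From where is all this counted? So far, from the separated molecules. The calculation also counts a 30.9 kcal/mol barrier in electronic energy above the complex of the two partners at ωB97M-V/def2-TZVP//B3LYP-D3(BJ)/def2-SVP in the gas phase. On the molar standard state the same zero has a 33.3 kcal/mol barrier in free energy (harmonic, 1 M) above the complex of the two partners at ωB97M-V/def2-TZVP//B3LYP-D3(BJ)/def2-SVP in the gas phase. How far apart do the two zeros lie? Counted from the complex of the two partners the barrier in electronic energy at B3LYP-D3(BJ)/def2-SVP in the gas phase is 8.6 kcal/mol higher than counted from the separated molecules. Keep basis-set superposition in mind: with a double-zeta basis, partners that sit close use each other's basis functions, so the complex and the saddle point both come out a few kcal/mol too low relative to the separated molecules.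

Where does the step lead? The path has a reaction energy in electronic energy between the minima at the two ends of the path at B3LYP-D3(BJ)/def2-SVP in the gas phase that comes to -23.0 kcal/mol. The step shows a reaction energy in electronic energy between the minima at the two ends of the path at ωB97M-V/def2-TZVP//B3LYP-D3(BJ)/def2-SVP in the gas phase that comes to -27.2 kcal/mol. The two sides have a reaction energy in electronic energy between the separate, relaxed molecules of the two sides at ωB97M-V/def2-TZVP//B3LYP-D3(BJ)/def2-SVP in the gas phase that comes to -34.5 kcal/mol. The blind forecast of -22.0 kcal/mol for the reaction energy in electronic energy between the separate, relaxed molecules of the two sides at ωB97M-V/def2-TZVP//B3LYP-D3(BJ)/def2-SVP in the gas phase came out 12.5 kcal/mol too high.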